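Which bonds have to be made and broken in `O=[C:5]=[CH:6]F.C[Si](C)(C)CC[CH:8]=[O:2]>>C[Si](C)(C)CC[C@H:8]1[C@H:6](F)[C:5](=O)[O:2]1`? Two bonds form, C6-C8 and C5-O2. None breaks outright: C6-C5 drops to a single bond, and C8-O2 drops to a single bond.

Start with the partners. On the left stands `O=[C:5]=[CH:6]F`, a ketene: C5 is bonded to its oxygen and, by a double bond, to C6, and C6 carries one hydrogen and one fluorine. Beside it stands `C[Si](C)(C)CC[CH:8]=[O:2]`, an aldehyde: C8 is the carbonyl carbon and O2 is its oxygen. What hangs on C8? A chain of two methylene groups that ends in a trimethylsilyl group, and none of the bonds along that chain appears among the bonds that change.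

Which atom meets which? The labels tell you: C6 of the ketene takes C8 of the aldehyde as a new neighbour, and C5 takes O2. Now walk along the bonds: C6 to C5, C5 to O2, O2 to C8, C8 to C6, and you are back where you started. The product `C[Si](C)(C)CC[C@@H]1OC(=O)[C@H]1F` holds a four-membered ring of three carbons and one oxygen, a lactone.

What becomes of the ketene oxygen? It stays on C5 as a carbonyl oxygen: in the product C5 is bonded to C6, to O2 and to that oxygen. C6 keeps its hydrogen and its fluorine, and C8 keeps its hydrogen and its chain. Both C6 and C8 are drawn as stereocentres in the product.

How high is the barrier of this step?

No structure was relaxed in a solvent: each number there rests on single points at the gas-phase geometries and is set against the gas phase; energies are electronic, at B3LYP-D3(BJ)/def2-SVP, the barrier counted from the complex of the two partners; 0.5 kcal/mol or less counts as about the same. For this step the calculation gives a barrier of 14.9 kcal/mol in the gas phase. In the conductor-like model acetonitrile lowers the barrier by 2.2 kcal/mol and toluene lowers it by 1.1 kcal/mol. In SMD acetonitrile lowers the barrier by 2.9 kcal/mol and toluene lowers it by 1.5 kcal/mol. Between the conductor-like model and SMD the barrier differs most for acetonitrile: by 0.7 kcal/mol, SMD's being the lower. The charges are IAO charges. The labelled atoms are, as drawn, C5 and C6 of the ketene and C8 and O2 of the aldehyde: C6-C8 and C5-O2 form, while C6-C5 and C8-O2 each drop to a single bond. Signs aside, the labelled atoms bear about as much charge at the transition state as at the reactant end of the path. In every 100 steps computed alike whose labelled atoms bear about as much charge, signs aside, at the transition state, acetonitrile in the conductor-like model lowers the barrier in 51, raises it in 16 and leaves it about the same in 33: this step belongs to the 51 with the lower barrier; in SMD acetonitrile lowers this step's barrier.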